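Notes to self on one step: `C[C:1]1=[CH:8][C:7](=O)[C@:9]1(C)C1CC1>>C/[C:1]([CH:8]=[C:7]=O)=[C:9](\C)C1CC1`.

Start with the groups, as drawn. C9 is the quaternary ring carbon: it bears a methyl group and a cyclopropyl group, and its two ring neighbours are C1 and the carbonyl carbon C7. C1 bears a methyl group of its own and is joined to C8 by the ring double bond. C8 bears one hydrogen. C7 bears the carbonyl oxygen. So the carbon substituents all stand on C1 and C9, and C7 and C8 have none. C9 is also a stereocentre as drawn. The reactant, `CC1=CC(=O)[C@]1(C)C1CC1`, is a four-membered carbocycle with a three-membered ring attached to it.

As drawn, from left to right, this step is an electrocyclic ring opening of a cyclobutenone to a vinylketene.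

Now the bonds, walking round the reactant ring: C1, C8, C7, C9, and back to C1. C7-C9 breaks. That is the one bond lost, and no new connection between atoms forms anywhere in this step, so the four-membered ring opens to a chain. The other three bonds of the ring stay in place and change their order. C7-C8 rises to a double bond. C1-C9 rises to a double bond. C8-C1 drops to a single bond.

Reading the product, `C/[C:1]([CH:8]=[C:7]=O)=[C:9](\C)C1CC1`, from one end: C9 is double-bonded to C1, C1 is single-bonded to C8, C8 is double-bonded to C7, and C7 is double-bonded to the oxygen. The carbon-oxygen bond is drawn double on both sides. C7 now ends the chain as the central carbon of the ketene unit, with C8 and the oxygen as its two neighbours. C8 keeps its hydrogen and C1 keeps its methyl group. C9 keeps both its methyl group and its cyclopropyl group, but it is now a doubly bonded carbon and no longer a stereocentre. The drawn product instead gives the C1-C9 double bond a defined geometry. The cyclopropyl group is drawn intact on both sides, attached to C9 throughout.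

At B3LYP-D3(BJ)/def2-SVP in the gas phase: electronic energies, counted from the minimum at the reactant end of the path; a bond's progress is the share made of its change in Wiberg bond order between the path's two ends. 27.9 kcal/mol up to the saddle point, +0.6 kcal/mol from end to end of the path. The saddle point in numbers: C7-C9 2.12 Å (bond order 0.39). The breaking bond has come 59% of its way at the saddle point; the 632 steps of its class computed alike show a median of 59%, eight of ten between 56% and 63%: this step lies inside that span. Halved at the median of their reaction energies, -1.5 kcal/mol, these steps show a median of 58% at the saddle points of the half with the lower reaction energies and of 60% in the other half: in this class the bonds have come less far at the saddle points of the steps with the lower reaction energies; this step is of the half with the higher reaction energies. Three classes, computed alike and ordered by their median reaction energies, each with that median and, behind it, the median of how far the bonds have come at its saddle points: a 1,3-dipolar cycloaddition of a nitrile oxide to an alkyne, 118 steps: -76.2 kcal/mol, 18%; a 1,3-dipolar cycloaddition of an azimine to an alkene, 45 steps: -26.9 kcal/mol, 39%; this step's class, 632 steps: -1.5 kcal/mol, 59%.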